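`[RhH2+:7]<-1<-2(<-[OH:4]C)(<-[P:2](c3c([P:1]2(C)C)cccc3)(C)C)<-[CH2:5]=[CH:8]1[C@@]1([OH:3])[C@H]([C@@H](O[C@@H]1CO)n1cnc2c(ncnc12)N)O`

Beside Rh7 we find H7, a second hydride and the side-on vinyl carbons C5 and C8, and C8 is bonded to a sugar ring carbon that bears the hydroxyl O3, with adenine attached elsewhere on that ring. Let us put the whole step on the board: `[RhH2+:7]<-1<-2(<-[OH:4]C)(<-[P:2](c3c([P:1]2(C)C)cccc3)(C)C)<-[CH2:5]=[CH:8]1[C@@]1([OH:3])[C@H]([C@@H](O[C@@H]1CO)n1cnc2c(ncnc12)N)O>>[RhH+:7]<-1(<-[P:1](c2c([P:2]1(C)C)cccc2)(C)C)([C@H:8]([C@]1([C@@H](O)[C@@H](O[C@@H]1CO)n1cnc2c1ncnc2N)[OH:3])[CH3:5])<-[OH:4]C`

Both geometries and energies come from the neural network potential OrbMol v2. At the start Rh7 holds bis(dimethylphosphino)benzene and methanol. The change drawn is an insertion of an alkene into one rhodium-hydrogen bond of a cationic dihydride. C5-H7 forms while Rh7-H7 and Rh7-C5 turn into an agostic contact. The alkene starts lined up with the bond from Rh7 to H7, so no turn is in the barrier. This is a single step of the cycle, from a complex taken as already formed. Forms with the ligands rearranged were not computed. The system holds a single positive charge in all, with no counterion. Before we open the calculation, we write up the forecast made ahead of it.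

The forecaster had the drawing, the kind of step and a note on the starting form, and no number. It took the centre for a cationic rhodium with hydrides, a tightly biting, electron-rich chelate and a weakly held methanol, and it reasoned that nothing had to leave first. The charge made the alkene electrophilic and hydride shifts of this type were very easy, which led it to look for a small barrier. It sent H7 to the open terminal C5 and left the metal on C8, a secondary carbon beside a quaternary ring carbon, and it judged that crowding against the phosphine methyl groups and the sugar ring would lift the barrier a little and trim the driving force. It saw an open site in the product, only partly offset by an agostic contact or by donation from O3, while H4 might help through hydrogen bonding. Trading a metal-hydrogen bond and alkene pi bonding for carbon-hydrogen and metal-carbon sigma bonds still looked clearly downhill. With an easy, downhill step, it placed the saddle point early to middling and let the Rh7-H7 bond stretch only a little.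

Now we turn to the calculation. OrbMol v2 imitates ωB97M-V/def2-TZVPD, and a small network trained at that level on like steps corrected its electronic energies. Zero-point energy is missing from the electronic energies, and a hydrogen moves in this step. Barriers start from the starting minimum, as gas-phase electronic energy. We read an activation barrier of 2.9 kcal/mol. A single starting conformer lies behind the barrier. On the barrier the forecaster offered 5.5 kcal/mol, which is 2.6 kcal/mol too high. Next to it we write 6.0 kcal/mol for the reverse step. In one direction, forward or back, the barrier is near the error of the method. The end lies 3.1 kcal/mol below the start. The guess for end minus start, -11.0 kcal/mol, was 7.9 kcal/mol too low.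

We follow the lengths around the metal next. Rh7-H7 comes to 1.61 Å in the transition state, against 1.58 Å before the step and 1.83 Å after the step. For Rh7-H7 in the transition state the forecast came to 1.68 Å, 0.07 Å too long. Rh7-C5 is 2.24 Å before the step, 2.23 Å in the transition state and 2.31 Å after the step. Rh7-C8 passes from 2.18 Å at the saddle to 2.09 Å after the step. At the saddle point C8-C5 is 1.42 Å; it is 1.38 Å before the step and 1.50 Å after the step. The angle Rh7-H7-C5 passes from 72° through about 90° in the transition state to 98°. C5-H7 is 1.19 Å after the step. The saddle-point length of C5-H7 is left out, as the method fixes it less well. The drawing omits it, but at the end H7 and C5 are still held by Rh7, an agostic contact. Then we look across to the chelate. Rh7-P1 is 2.35 Å before the step, 2.31 Å at the transition state and 2.22 Å after the step. Rh7-P2 is 2.29 Å in the transition structure, against 2.25 Å before the step and 2.34 Å after the step. Last, we look over at the methanol and the sugar. H4···O3 is 1.6 Å at all three points.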